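Student: Here is the step, `CC(=O)[C:5]#[N+:6][O-:9].COc1ccc(C[C:7]#[CH:2])cc1>>COc1ccc(C[c:7]2[c:5](C(C)=O)[n:6][o:9][cH:2]2)cc1`: how high is its barrier, and what does its transition state look like?

Tutor: On seeing these structures, one would first expect the acetyl group on C5 to withdraw electron density and make that carbon electrophilic. Let us name what you have drawn. As drawn, from left to right, this step is a 1,3-dipolar cycloaddition of a nitrile oxide to an alkyne. Partner A is `CC(=O)[C:5]#[N+:6][O-:9]`, which bears C5, N6 and O9, and partner B is `[CH:2]#[C:7]Cc1ccc(OC)cc1`, which bears C2 and C7. C5 carries the acetyl group, C7 carries the benzyl group with its methoxy-bearing ring, and C2 carries a hydrogen. Two bonds form, C5-C7 and O9-C2, so the product holds a ring of five atoms: C7, C5, N6, O9 and C2.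

Stay for a moment with the forecaster, who had only these drawings to go on. The forecaster reasoned that the strongest orbital overlap would develop at C5-C7 and that the substituent on C7 could stabilise incipient charge. It expected C5-C7 to be the more advanced of the two new bonds. It thought O9-C2 would lag, because it mistook oxygen for the less nucleophilic end (in a nitrile oxide, oxygen is the more nucleophilic one) and because the terminal carbon should carry less developing bonding. From this the forecaster guessed a length for each bond. It assumed that the acetyl group would help the step along and that association in the complex of the two partners would add to the count. It guessed a barrier counted from that complex. With long forming bonds and a strongly exothermic path in view, the forecaster concluded that the transition state would be early.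

Now take the calculation one item at a time, beginning with the geometry. The optimised saddle point has a C5-C7 distance of 2.19 Å at the transition state. The forecast of 2.20 Å for C5-C7 came out 0.01 Å too long, which counts as a hit. The carbon-oxygen contact comes in with an O9-C2 distance of 2.37 Å. On this second contact, the forecast of 2.55 Å for O9-C2 came out 0.18 Å too long. At the other end of the path stand a C5-C7 distance of 1.44 Å at the product end of the path and an O9-C2 distance of 1.35 Å.

Distances alone leave the bonding open, and for that we need one more measure: the bond orders are of Wiberg's kind, in the IAO basis and the charges are IAO charges, at B3LYP-D3(BJ)/def2-SVP. The saddle point carries a C5-C7 bond order of 0.28 at the transition state and an O9-C2 bond order of 0.21. Inside the partners we find an N6-O9 bond order of 1.45, a C5-N6 bond order of 2.06 and a C7-C2 bond order of 2.59. Set against the two ends of the path, C5-C7 has made 23% of its change in bond order, and O9-C2 has made 18% of its change in bond order. On average the two forming bonds stand at 21% of their change in bond order, with a synchronicity of 0.87 at the transition state. The path has a single stage. As for the place of the saddle point on that path, the blind forecast that the transition state would be early holds: the saddle point is early.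

Two electronic details help to complete the look of this structure. Between the partners, partner A has taken up 0.06 e of charge at the transition state, and partner B has given up 0.06 e of charge at the transition state. Turning to the frontier orbitals of the free partners, the gap from the HOMO of partner B to the LUMO of partner A at B3LYP-D3(BJ)/def2-SVP, 3.7 eV, is smaller than the gap from the HOMO of partner A to the LUMO of partner B at B3LYP-D3(BJ)/def2-SVP, 7.3 eV.

Now we can come to the energies, and first we must fix how they are counted: energies are given in electronic energy with zero-point energy at ωB97M-V/def2-TZVP//B3LYP-D3(BJ)/def2-SVP in the gas phase, unless something else is named, and a barrier is counted from the complex of the two partners. The step from end to end comes to a -75.1 kcal/mol reaction energy in electronic energy with zero-point energy between the minima at the two ends of the path at ωB97M-V/def2-TZVP//B3LYP-D3(BJ)/def2-SVP in the gas phase. Next, imagine pulling the saddle point apart into its two bent partners. The electronic distortion energy of partner B at B3LYP-D3(BJ)/def2-SVP in the gas phase, 6.6 kcal/mol, is smaller than that of partner A, 19.8 kcal/mol. The same split gives an electronic interaction energy of -19.8 kcal/mol between the two distorted partners at the transition state at B3LYP-D3(BJ)/def2-SVP in the gas phase.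

That leaves the question you opened with, and here the choice of method deserves a look. Keeping the structures of the saddle point and of the minima on both sides as B3LYP-D3(BJ)/def2-SVP gave them, the barrier in electronic energy with zero-point energy above the complex of the two partners in the gas phase is 17.4 kcal/mol at B3LYP-D3(BJ)/def2-SVP, 16.7 kcal/mol at B3LYP/6-31G(d), 15.3 kcal/mol at B3LYP-D3(BJ)/6-31G(d), 21.3 kcal/mol at M06-2X/6-311+G(d,p) and 19.6 kcal/mol at ωB97M-V/def2-TZVP. The blind forecast of 12.0 kcal/mol for the barrier in electronic energy with zero-point energy above the complex of the two partners at ωB97M-V/def2-TZVP//B3LYP-D3(BJ)/def2-SVP in the gas phase came out 7.6 kcal/mol too low.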